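How high is the climb in `C[C:7](=O)[O:9]/[CH:5]=[N:2]/C1CC1>>C[C:7](=O)[N:2](C1CC1)[CH:5]=[O:9]`, and what does its transition state look like?

The first thing the forecaster thought was that the right-hand structure should lie clearly below the left-hand one in energy. It reasoned that two carbonyl groups sharing a nitrogen lone pair should be better stabilised than an ester group on an imine oxygen.

Now read the drawing with me, because everything else starts there. On the left, C7 is bonded to O9, and C5 is double-bonded to N2. On the right, C7 is bonded to N2, and C5 is double-bonded to O9. So N2-C7 forms and O9-C7 breaks, while C5-O9 rises to a double bond and C5-N2 drops to a single bond. The cyclopropyl group stays on N2 on both sides, and the methyl group stays on C7.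

As drawn, from left to right, this step is a Mumm rearrangement.

Back to the forecaster, who had only these structures to go on. It reasoned that the small cyclic arrangement of N2, C5, O9 and C7 should cost energy. The forecaster reasoned that two heteroatoms in that cycle should ease the cost, and it thought that the carbonyl carbon C7 should tolerate a tetrahedral geometry well. The forecaster also reasoned that the lone pair on N2 should point toward C7, which would make the approach easy. From this balance the forecaster guessed a barrier.

Next came the geometry. The forecaster pictured a concerted exchange at C7, so N2-C7 and O9-C7 should both be partly made at the transition state. It guessed a length for each of the two bonds. It concluded that an energy release and near-equal partial bonds would give a central transition state.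

Hold those guesses in mind while we open the calculation, and let us take your question about the climb straight away.

The level is ωB97X-D/def2-TZVP//B3LYP-D3(BJ)/def2-SVP in the gas phase and the energies are given in electronic energy, unless something else is named; a barrier is counted from the minimum at the reactant end of the path. For the step as a whole, the calculation gives a reaction energy in electronic energy between the minima at the two ends of the path at ωB97X-D/def2-TZVP//B3LYP-D3(BJ)/def2-SVP in the gas phase that comes to -13.6 kcal/mol. On the way across, the computed path meets a 22.5 kcal/mol barrier in electronic energy above the minimum at the reactant end of the path at ωB97X-D/def2-TZVP//B3LYP-D3(BJ)/def2-SVP in the gas phase. The blind forecast of 28.0 kcal/mol for the barrier in electronic energy above the minimum at the reactant end of the path at ωB97X-D/def2-TZVP//B3LYP-D3(BJ)/def2-SVP in the gas phase came out 5.5 kcal/mol too high.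

Now to the geometry, taking the bond that breaks to begin with. The computed path runs from O9-C7 measuring 1.39 Å at the reactant end of the path to O9-C7 measuring 1.81 Å at the transition state. The forecast of 1.85 Å for O9-C7 came out 0.04 Å too long, which counts as a hit.

Turn to the bond that forms. The optimised structures have N2-C7 measuring 1.42 Å at the product end of the path and N2-C7 measuring 1.91 Å at the transition state. The forecast of 1.95 Å for N2-C7 came out 0.04 Å too long, which counts as a hit.

Your second question needs a way of counting electrons between atoms and on them. By bond order is meant the Wiberg bond order in the IAO basis, by charge the IAO charge, at B3LYP-D3(BJ)/def2-SVP.

Let us go through the charges atom by atom, each one set beside its value in the reactant. At the oxygen, the calculation pairs a charge of -0.32 e on O9 at the reactant end of the path with a charge of -0.44 e on O9 at the transition state. At the nitrogen, the comparison sets a charge of -0.31 e on N2 at the reactant end of the path beside a charge of -0.28 e on N2 at the transition state. The acetyl carbon shows a charge of 0.53 e on C7 at the reactant end of the path and a charge of 0.50 e on C7 at the transition state.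

Bond orders at the saddle point come next, beginning with the two bonds that are exchanged. These stand at an N2-C7 bond order of 0.42 and an O9-C7 bond order of 0.44. Around C5, the optimised structure has a C5-O9 bond order of 1.34 and a C5-N2 bond order of 1.57.

That leaves the question of how far the bonds have come on their way. N2-C7 has covered 39% of the way to its product bond order, and O9-C7 has covered 55% of the way to its product bond order. The two forming and breaking bonds have made 47% of their change in bond order on average, with a synchronicity of 0.82 at the transition state. The blind forecast that the transition state would be central holds: this is a central transition state.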